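How high is the barrier of the step `C[C:5]1(C)[CH:9]=[CH:7][CH:8]=[C:2](c2ccc(Cl)cc2)[S:1]1>>C[C:5](C)=[CH:9]/[CH:7]=[CH:8]\[C:2](c1ccc(Cl)cc1)=[S:1]`, and how does that number depend on its starting point, level and medium? The reactant is a six-membered ring. In it, C5 carries two methyl groups and is bonded to S1. C2, the other ring neighbour of S1, carries the chlorophenyl group. The ring double bonds are C9-C7 and C8-C2.

The step drawn here, read from left to right, is a six-electron ring opening of a 2H-thiopyran, in which the bond from sulfur to the saturated ring carbon breaks, to an open-chain thiocarbonyl compound with a cis middle double bond.

As drawn, S1-C5 breaks and S1-C2 rises to a double bond. C5-C9 and C7-C8 rise to double bonds, while C9-C7 and C8-C2 drop to single bonds.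

The forecaster reasoned that the bond from sulfur to the tertiary C5 was weak and that the methyl groups should help at the transition state. The chlorophenyl group on C2 should conjugate with the forming thiocarbonyl group and should ease both the transition state and the product. Against this, the forecaster argued that a thiocarbonyl pi bond was weak compared with a carbon-carbon pi bond. The forecaster also held, mistakenly, that the open chain should lose the cyclic conjugation, though the saturated C5 already interrupts conjugation around the ring. The forecaster concluded that the open thiocarbonyl compound would lie above the cyclic reactant. The barrier should reflect both the help from these groups and that uphill slope.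

On the energies, what follows is electronic energy at ωB97M-V/def2-TZVP on geometries from B3LYP-D3(BJ)/def2-SVP in the gas phase wherever nothing else is named, with each barrier counted from the reactant at its lowest located minimum. The calculation gives the saddle point a barrier of 32.4 kcal/mol in electronic energy above the reactant at its lowest located minimum at ωB97M-V/def2-TZVP//B3LYP-D3(BJ)/def2-SVP in the gas phase. On the height of this climb, the blind forecast of 30.0 kcal/mol for the barrier in electronic energy above the reactant at its lowest located minimum at ωB97M-V/def2-TZVP//B3LYP-D3(BJ)/def2-SVP in the gas phase was 2.4 kcal/mol too low.

The count can also start at the end of the path itself, which carries a barrier of 32.4 kcal/mol in electronic energy above the minimum at the reactant end of the path at ωB97M-V/def2-TZVP//B3LYP-D3(BJ)/def2-SVP in the gas phase.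

Other levels can be applied to the same geometries. With the saddle point and the minima on both sides kept as optimised at B3LYP-D3(BJ)/def2-SVP, the barrier in electronic energy above the reactant at its lowest located minimum in the gas phase comes to 24.6 kcal/mol at B3LYP-D3(BJ)/def2-SVP, 30.2 kcal/mol at M06-2X/6-311+G(d,p), 30.5 kcal/mol at M06-2X/6-31G(d), 30.5 kcal/mol at ωB97X-D/def2-SVP and 32.4 kcal/mol at ωB97M-V/def2-TZVP. Set against the level of the geometries, going from B3LYP-D3(BJ)/def2-SVP to ωB97X-D/def2-SVP//B3LYP-D3(BJ)/def2-SVP, in electronic energy in the gas phase, raises the barrier, counted from the reactant at its lowest located minimum, by 5.9 kcal/mol. In the same way, going from B3LYP-D3(BJ)/def2-SVP to M06-2X/6-31G(d)//B3LYP-D3(BJ)/def2-SVP, in electronic energy in the gas phase, raises the barrier, counted from the reactant at its lowest located minimum, by 5.9 kcal/mol. Likewise, going from B3LYP-D3(BJ)/def2-SVP to M06-2X/6-311+G(d,p)//B3LYP-D3(BJ)/def2-SVP, in electronic energy in the gas phase, raises the barrier, counted from the reactant at its lowest located minimum, by 5.6 kcal/mol.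

Continuum media come last. Going from the gas phase to a conductor-like polarizable continuum model of acetonitrile at B3LYP-D3(BJ)/def2-SVP, in electronic energy, moves the barrier, counted from the reactant at its lowest located minimum, by 0.9 kcal/mol, which counts as about the same. Alongside that, going from the gas phase to the SMD (solvation model based on density) continuum model of acetonitrile at B3LYP-D3(BJ)/def2-SVP, in electronic energy, moves the barrier, counted from the reactant at its lowest located minimum, by 0.8 kcal/mol, which counts as about the same. For a second solvent, going from the gas phase to a conductor-like polarizable continuum model of toluene at B3LYP-D3(BJ)/def2-SVP, in electronic energy, moves the barrier, counted from the reactant at its lowest located minimum, by 0.4 kcal/mol, which counts as about the same, and going from the gas phase to the SMD (solvation model based on density) continuum model of toluene at B3LYP-D3(BJ)/def2-SVP, in electronic energy, moves the barrier, counted from the reactant at its lowest located minimum, by 0.4 kcal/mol, which counts as about the same.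

The step leads to the open chain. The path closes with a 24.9 kcal/mol reaction energy in electronic energy between the minima at the two ends of the path at ωB97M-V/def2-TZVP//B3LYP-D3(BJ)/def2-SVP in the gas phase. It also carries a 19.2 kcal/mol reaction energy in electronic energy between the minima at the two ends of the path at B3LYP-D3(BJ)/def2-SVP in the gas phase. The two sides show a 19.0 kcal/mol reaction energy in electronic energy between the separate, relaxed molecules of the two sides at ωB97M-V/def2-TZVP//B3LYP-D3(BJ)/def2-SVP in the gas phase. The blind forecast of 8.0 kcal/mol for the reaction energy in electronic energy between the separate, relaxed molecules of the two sides at ωB97M-V/def2-TZVP//B3LYP-D3(BJ)/def2-SVP in the gas phase was 11.0 kcal/mol too low.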